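The diene `[CH2:7]=[CH:8]/[CH:9]=[CH:3]/OC` carries a methoxy group on C3, one end of its four-carbon chain; the other end, C7, is a plain methylene carbon. Between them stand C9 and C8. The partner `O=C/[CH:4]=[CH:5]/Cl` has an aldehyde group on C4 and a chlorine atom on C5, on opposite sides of the double bond as drawn.

Which bonds have to change to reach `CO[C@@H:3]1[CH:9]=[CH:8][CH2:7][C@@H:5](Cl)[C@@H:4]1C=O`? C7-C5 forms and C3-C4 forms, so a six-membered carbocycle closes. C8-C9 rises to a double bond. C7-C8 drops to a single bond, C9-C3 drops to a single bond, and C5-C4 drops to a single bond. In the product the methoxy-bearing C3 is bonded to the aldehyde-bearing C4, and the chlorine-bearing C5 to the methylene C7.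

What shape does the saddle point take? There the reacting atoms form a ring of six atoms, the diene is s-cis, and the approach is endo.

How high is the climb to this saddle point? An energy needs its convention before it is quoted: the level is B3LYP-D3(BJ)/def2-SVP in the gas phase and the energies are given in electronic energy, unless something else is named; a barrier is counted from the separated molecules. At the geometry's own level the calculation finds an 8.1 kcal/mol barrier in electronic energy above the separated molecules at B3LYP-D3(BJ)/def2-SVP in the gas phase. The step as a whole comes with a -39.5 kcal/mol reaction energy in electronic energy between the separate, relaxed molecules of the two sides at B3LYP-D3(BJ)/def2-SVP in the gas phase.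

What does the same functional with the other basis set say, as single points on the optimised structures? The result is a 12.7 kcal/mol barrier in electronic energy above the separated molecules at B3LYP-D3(BJ)/def2-TZVP//B3LYP-D3(BJ)/def2-SVP in the gas phase. Set against the geometry's own level, going from B3LYP-D3(BJ)/def2-SVP to B3LYP-D3(BJ)/def2-TZVP//B3LYP-D3(BJ)/def2-SVP, in electronic energy in the gas phase, raises the barrier, counted from the separated molecules, by 4.6 kcal/mol. For the whole step this level gives a -31.0 kcal/mol reaction energy in electronic energy between the separate, relaxed molecules of the two sides at B3LYP-D3(BJ)/def2-TZVP//B3LYP-D3(BJ)/def2-SVP in the gas phase.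

What comes of the next level, again as single points? Here the computed value is a 14.9 kcal/mol barrier in electronic energy above the separated molecules at M06-2X/def2-TZVP//B3LYP-D3(BJ)/def2-SVP in the gas phase. As a shift, going from B3LYP-D3(BJ)/def2-SVP to M06-2X/def2-TZVP//B3LYP-D3(BJ)/def2-SVP, in electronic energy in the gas phase, raises the barrier, counted from the separated molecules, by 6.7 kcal/mol. The product side stands at a -38.7 kcal/mol reaction energy in electronic energy between the separate, relaxed molecules of the two sides at M06-2X/def2-TZVP//B3LYP-D3(BJ)/def2-SVP in the gas phase.

One level remains. What does it return for the same structures? It yields a 6.5 kcal/mol barrier in electronic energy above the separated molecules at PBE0-D3(BJ)/def2-SVP//B3LYP-D3(BJ)/def2-SVP in the gas phase. For the step from end to end it has a -48.8 kcal/mol reaction energy in electronic energy between the separate, relaxed molecules of the two sides at PBE0-D3(BJ)/def2-SVP//B3LYP-D3(BJ)/def2-SVP in the gas phase. Against the level of the geometry, going from B3LYP-D3(BJ)/def2-SVP to PBE0-D3(BJ)/def2-SVP//B3LYP-D3(BJ)/def2-SVP, in electronic energy in the gas phase, lowers the barrier, counted from the separated molecules, by 1.7 kcal/mol.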